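`C/[CH:7]=[CH:1]/[CH:5]=[CH2:3].c1coc(C[CH:4]=[O:9])n1`

Notes for later. C7 carries a methyl group and C3 is a bare methylene end, and the diene runs from C7 through C1 and C5 to C3. C4 is an aldehyde carbon with O9 as its oxygen, and a methylene group links C4 to an oxazole ring.

The step as drawn: `C/[CH:7]=[CH:1]/[CH:5]=[CH2:3].c1coc(C[CH:4]=[O:9])n1>>C[C@H:7]1[CH:1]=[CH:5][CH2:3][O:9][C@H:4]1Cc1ncco1`.

The step drawn here, read from left to right, is a hetero-Diels-Alder reaction of a diene with a heterodienophile.

Two bonds form, C7-C4 and C3-O9. C1-C5 rises to a double bond. C7-C1 drops to a single bond, C5-C3 drops to a single bond and C4-O9 drops to a single bond. The product ring holds six atoms: C7, C1, C5, C3, O9 and C4. The transition state is endo, and the reacting atoms form a ring of six atoms there.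

From the structures one would expect a sluggish addition. The forecaster reasoned that the aldehyde lacked strong activation because only a methylene link joined it to the oxazole ring. It assumed that no Lewis acid was there to help. It reasoned that the carbon-oxygen double bond was a poor dienophile and that the transition state would demand polarization of the carbonyl. That should make the climb a hard one.

The forecaster expected a clearly exothermic step because two pi bonds would be traded for two single bonds. It expected less release than in an all-carbon case because a strong carbon-oxygen pi bond would be given up and the diene would lose its conjugation.

Now the numbers: here the level is ωB97M-V/def2-TZVP//B3LYP-D3(BJ)/def2-SVP in the gas phase, energies are told in electronic energy and a barrier is measured from the separated molecules, save where something else is named. The calculation arrives at a barrier that comes to 22.9 kcal/mol above the separated molecules, in electronic energy at ωB97M-V/def2-TZVP//B3LYP-D3(BJ)/def2-SVP in the gas phase. The blind forecast of 29.0 kcal/mol for the barrier in electronic energy above the separated molecules at ωB97M-V/def2-TZVP//B3LYP-D3(BJ)/def2-SVP in the gas phase turned out 6.1 kcal/mol too high.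

Next question: where does the count start? The two partners also form a complex at the reactant end of the path, and from that minimum the climb is a barrier that comes to 25.8 kcal/mol above the complex of the two partners, in electronic energy at ωB97M-V/def2-TZVP//B3LYP-D3(BJ)/def2-SVP in the gas phase. The distance between the two zeros also needs a look on the geometry's own footing.

Counted from the complex of the two partners the barrier in electronic energy at B3LYP-D3(BJ)/def2-SVP in the gas phase is 4.4 kcal/mol higher than counted from the separated molecules. One caution: in a basis of this size each partner borrows the other's basis functions once the two are close, which lowers the complex and the transition state by a few kcal/mol against the separated molecules (basis-set superposition).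

Now the method, with the structures left alone. Keeping the structures of the saddle point and of the minima on both sides as B3LYP-D3(BJ)/def2-SVP gave them, the barrier in electronic energy above the separated molecules in the gas phase is 17.8 kcal/mol at B3LYP-D3(BJ)/def2-SVP, 16.7 kcal/mol at B3LYP-D3(BJ)/6-31G(d), 18.3 kcal/mol at M06-2X/6-31G(d), 22.4 kcal/mol at M06-2X/def2-TZVP and 22.9 kcal/mol at ωB97M-V/def2-TZVP. Each shift is worth writing down against the geometry's own method. A change of basis alone comes next: going from B3LYP-D3(BJ)/def2-SVP to B3LYP-D3(BJ)/6-31G(d)//B3LYP-D3(BJ)/def2-SVP, in electronic energy in the gas phase, lowers the barrier, counted from the separated molecules, by 1.1 kcal/mol. A change of functional along with the switch to that small basis is the second case: going from B3LYP-D3(BJ)/def2-SVP to M06-2X/6-31G(d)//B3LYP-D3(BJ)/def2-SVP, in electronic energy in the gas phase, moves the barrier, counted from the separated molecules, by 0.5 kcal/mol: the two values count as about the same. The third case also changes both: going from B3LYP-D3(BJ)/def2-SVP to M06-2X/def2-TZVP//B3LYP-D3(BJ)/def2-SVP, in electronic energy in the gas phase, raises the barrier, counted from the separated molecules, by 4.6 kcal/mol.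

Last, where the step leads. The path ends with a reaction energy that comes to -22.6 kcal/mol between the minima at the two ends of the path, in electronic energy at ωB97M-V/def2-TZVP//B3LYP-D3(BJ)/def2-SVP in the gas phase. Beside it stands a reaction energy that comes to -20.2 kcal/mol between the minima at the two ends of the path, in electronic energy at B3LYP-D3(BJ)/def2-SVP in the gas phase. The whole step has a reaction energy that comes to -28.0 kcal/mol between the separate, relaxed molecules of the two sides, in electronic energy at ωB97M-V/def2-TZVP//B3LYP-D3(BJ)/def2-SVP in the gas phase. The blind forecast of -20.0 kcal/mol for the reaction energy in electronic energy between the separate, relaxed molecules of the two sides at ωB97M-V/def2-TZVP//B3LYP-D3(BJ)/def2-SVP in the gas phase turned out 8.0 kcal/mol too high.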